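The forecaster saw the structures, the bonds that change, the level and the medium, and it saw no number from the calculation. The step as drawn is `FC(F)(F)[C:2]1=[C:4](c2ccccc2Cl)[C@@H:9]2CC[C@H:6]1[C:1]2=[O:8]>>[O+:8]#[C-:1].FC(F)(F)[C:2]1=[CH:6]CC[CH:9]=[C:4]1c1ccccc1Cl`. As drawn, from left to right, this step is a cheletropic loss of carbon monoxide from a cyclic ketone to a diene.

What can be read off the drawing? In the reactant C1 carries O8 as a carbonyl group and bridges C6 and C9. C2 bears the trifluoromethyl group, C4 bears the aryl group, and a double bond joins C2 and C4. Two bonds break, C9-C1 and C6-C1, and C1 leaves with O8. In the drawn product C9-C4 and C2-C6 rise to double bonds, C1-O8 rises to a triple bond, and C4-C2 drops to a single bond. The drawing leaves three things open: the length of each breaking bond at the transition state, the position of that transition state on the path, and the height of the barrier.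

The forecaster reasoned that the aryl group on C4 would help the double bond growing toward C9. It thought the trifluoromethyl group on C2 would do less for the C2-C6 end. It therefore expected C9-C1 to be stretched further than C6-C1. The forecaster argued that a strongly downhill reaction should move the transition state ahead of the midpoint, but that breaking two bonds at once should keep it from coming very soon. It concluded that the transition state would be central. The forecaster reasoned that the product diene would gain conjugation with the aryl group. It concluded that the barrier should lie below that of an unsubstituted parent.

What has to be known first is where the two bonds start. The optimised reactant has C9-C1 measuring 1.55 Å at the reactant end of the path and C6-C1 measuring 1.55 Å. How long is the first of them at the saddle point? The calculation has C9-C1 measuring 2.13 Å at the transition state. The forecast of 2.25 Å for C9-C1 came out 0.12 Å too long, which counts as a hit. And the second? The same structure shows C6-C1 measuring 2.09 Å. The forecast of 2.05 Å for C6-C1 came out 0.04 Å too short, which counts as a hit. Which of the two is the shorter? C6-C1 at the transition state, 2.09 Å, is shorter than C9-C1, 2.13 Å.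

Lengths are one measure, and the bonding left in those stretched bonds is another. By bond order is meant the Wiberg bond order in the IAO basis, by charge the IAO charge, at B3LYP-D3(BJ)/def2-SVP. The saddle point has a bond order of 0.38 for C9-C1 at the transition state and a bond order of 0.40 for C6-C1. Around the ring it shows a bond order of 1.37 for C9-C4, a bond order of 1.35 for C2-C6 and a bond order of 1.34 for C4-C2. The leaving carbonyl unit has a bond order of 2.25 for C1-O8. What happens to the charge on the carbonyl carbon? The reactant has 0.40 e on C1 at the reactant end of the path, and the saddle point has 0.20 e on C1 at the transition state.

How far along the path does this structure stand? C9-C1 stands at 58% of its change in bond order, and C6-C1 stands at 56% of its change in bond order. The two breaking bonds have made 57% of their change in bond order on average. The blind forecast that the transition state would be central holds: this is a central transition state.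

Do the two breaking bonds move as a pair? C9-C1 and C6-C1 are about equally far along at the transition state. The calculation assigns a synchronicity of 0.98 at the transition state. Along the path C9-C1 and C6-C1 change together, and along the path the bonds change in one stage.

That leaves the energies. Barriers are counted from the minimum at the reactant end of the path; unless something else is named they are given in free energy (low modes after Grimme, 1 M), in the gas phase, at M06-2X/def2-TZVP//B3LYP-D3(BJ)/def2-SVP. How do the two ends of the path compare? The calculation returns a -1.2 kcal/mol reaction energy in free energy (low modes after Grimme, 1 M) between the minima at the two ends of the path at M06-2X/def2-TZVP//B3LYP-D3(BJ)/def2-SVP in the gas phase. At this level, the product end of the path lies higher than the forecaster's guess of a strongly downhill reaction would put it. How high is the climb between those ends? The step has to cross a barrier in free energy (low modes after Grimme, 1 M) above the minimum at the reactant end of the path at M06-2X/def2-TZVP//B3LYP-D3(BJ)/def2-SVP in the gas phase that comes to 31.9 kcal/mol. The blind forecast of 22.0 kcal/mol for the barrier in free energy (low modes after Grimme, 1 M) above the minimum at the reactant end of the path at M06-2X/def2-TZVP//B3LYP-D3(BJ)/def2-SVP in the gas phase came out 9.9 kcal/mol too low.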